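Which bonds have to be made and broken can be read, by their atom labels, from the drawn reaction: `C/[N+:6]([CH2-:2])=[CH:1]/C#N.CO/[CH:3]=[CH:5]/C>>CO[C@@H:3]1[C@H:1](C#N)[N:6](C)[CH2:2][C@H:5]1C`. The step drawn here, read from left to right, is a 1,3-dipolar cycloaddition of an azomethine ylide to an alkene. Two bonds form: C1-C3 and C2-C5. Each joins a carbon of the ylide to a carbon of the alkene. No bond is drawn as breaking outright. C3-C5 drops to a single bond, and the carbon-nitrogen double bond of the ylide is drawn as a single bond in the product. The ylide is a chain of three atoms, C1, N6 and C2. N6, in the middle, carries the formal plus charge and a methyl group. C2, a methylene end, carries the formal minus charge and two hydrogens. C1 carries one hydrogen and a cyano group, and the drawn double bond ties it to N6. Across that double bond the cyano group stands trans to the methyl group on N6, and so on the same side as C2. The alkene is a methyl propenyl ether. C3 carries a methoxy group and one hydrogen, and C5 carries a methyl group and one hydrogen. The methoxy and methyl groups stand trans across the double bond. The cyano carbon C1 joins the methoxy carbon C3, and the methylene end C2 joins C5, the carbon with the methyl group. The product is a neutral five-membered ring of N6, C1, C3, C5 and C2, with no formal charges left. Its cyano, methoxy and methyl groups stand on three neighbouring ring carbons, C1, C3 and C5, each drawn as a defined stereocentre. Counted from the separated molecules: electronic energies, gas phase, geometries from B3LYP-D3(BJ)/def2-SVP throughout. The transition state computed for this step is the endo one. Endo and exo go by the alkene's methyl group here, and not by its ether group. The barrier of this step: 6.4 kcal/mol at M06-2X/def2-TZVP; 6.3 kcal/mol at ωB97M-V/def2-TZVP; the move, -0.1 kcal/mol. For that change the class's median is -0.3 kcal/mol over 61 steps computed alike; eight of ten lie between -0.7 kcal/mol and 0.0 kcal/mol; this step lies inside that span. A small median move, -0.3 kcal/mol: what counts on a next step of this class computed alike is the allowance, 0.4 kcal/mol around the barrier at M06-2X/def2-TZVP with the median added: it held in eight of ten or more of these steps. This step's own sum, 6.1 kcal/mol, misses its barrier at ωB97M-V/def2-TZVP by 0.2 kcal/mol: within the allowance; without the median added the miss is 0.1 kcal/mol; this step is itself among the 61 steps counted.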